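The question is how high the barrier of the step `C[N:6](C)Cc1cc(F)cc(F)c1.C#C[CH2:9][Br:5]>>C#C[CH2:9][N+:6](C)(C)Cc1cc(F)cc(F)c1.[Br-:5]` lies, how long the two changing bonds are at its transition state, and where on the path that state stands. The forecaster could see the structures, the bonds that change, the level and the medium, and it could see no number of the calculation. The step drawn here, read from left to right, is a Menshutkin reaction (an amine with an alkyl halide). Partner A is `C[N:6](C)Cc1cc(F)cc(F)c1`, which bears N6, and partner B is `C#C[CH2:9][Br:5]`, which bears Br5 and C9. In partner A, N6 carries two methyl groups and a benzyl arm whose ring bears two fluorine atoms. In partner B, C9 carries Br5 and is joined to the alkyne. The new bond N6-C9 forms, and C9-Br5 breaks.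

The forecaster pictured N6 attacking C9 with bromide leaving. The forecaster reasoned that the two fluorine atoms would pull electron density out of the ring and would make N6 a weaker nucleophile, which should raise the barrier slightly. The forecaster argued that the triple bond next to C9 would stabilise the loosening of bonding at the transition state. Bromide should also leave readily. The forecaster thought that the polar continuum would help by stabilising the separation of charge, while the cost in entropy of bringing two molecules together would add to the free energy. From these arguments the forecaster inferred a figure for the barrier in free energy.

The forecaster reasoned that charge would separate on the way to the saddle point and that the ionic products would not lie much below the separated reactants; the transition state should therefore be central. C9-Br5 should be stretched beyond its normal length, and N6-C9 should still be longer than a full single bond. The forecaster assigned a definite length to each of the two.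

Now for the calculation, and the energies need their convention first: unless something else is named, an energy here is a free energy (harmonic, 1 atm) at ωB97M-V/def2-TZVP on geometries from B3LYP-D3(BJ)/ma-def2-SVP (with p functions on hydrogen) in a conductor-like polarizable continuum model of acetonitrile, and a barrier is counted from the separated molecules; the geometries were optimised in that medium too. The saddle point can be taken apart into the two distorted partners and the contact between them: the 0.3 kcal/mol of electronic energy to distort partner A, the 13.9 kcal/mol of electronic energy to distort partner B and the electronic interaction energy of -12.1 kcal/mol between them add up to the barrier of 2.1 kcal/mol in electronic energy above the separated molecules at B3LYP-D3(BJ)/ma-def2-SVP (with p functions on hydrogen) in a conductor-like polarizable continuum model of acetonitrile. The electronic distortion energy of partner B at B3LYP-D3(BJ)/ma-def2-SVP (with p functions on hydrogen) in a conductor-like polarizable continuum model of acetonitrile, 13.9 kcal/mol, is larger than that of partner A, 0.3 kcal/mol. The quantity the question asks for is a different one, and here the calculation arrives at a barrier in free energy (harmonic, 1 atm) above the separated molecules at ωB97M-V/def2-TZVP//B3LYP-D3(BJ)/ma-def2-SVP (with p functions on hydrogen) in a conductor-like polarizable continuum model of acetonitrile that comes to 24.3 kcal/mol. The blind forecast of 22.0 kcal/mol for the barrier in free energy (harmonic, 1 atm) above the separated molecules at ωB97M-V/def2-TZVP//B3LYP-D3(BJ)/ma-def2-SVP (with p functions on hydrogen) in a conductor-like polarizable continuum model of acetonitrile was 2.3 kcal/mol too low. For the step as a whole there is a reaction energy in free energy (harmonic, 1 atm) between the separate, relaxed molecules of the two sides at ωB97M-V/def2-TZVP//B3LYP-D3(BJ)/ma-def2-SVP (with p functions on hydrogen) in a conductor-like polarizable continuum model of acetonitrile that comes to -11.5 kcal/mol. At this level the ionic products lie further below the separated reactants than the forecaster expected.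

The geometry comes next. Along the path the bonds change in one stage, and the saddle point has a single imaginary frequency of 369i cm-1. Of the stretching of the two forming and breaking bonds in the imaginary mode, N6-C9 makes up 54%. Now the two bonds one at a time, starting with the one that breaks. For the breaking bond the calculation has C9-Br5 at 2.02 Å at the reactant end of the path and C9-Br5 at 2.43 Å at the transition state. The forecast of 2.45 Å for C9-Br5 was 0.02 Å too long, which counts as a hit. For the forming bond the optimised structures have N6-C9 at 1.52 Å at the product end of the path and N6-C9 at 2.33 Å at the transition state. The forecast of 2.15 Å for N6-C9 was 0.18 Å too short.

The last part of the question concerns the electrons, and for them the bond orders are of Wiberg's kind, in the IAO basis and the charges are IAO charges, at B3LYP-D3(BJ)/ma-def2-SVP (with p functions on hydrogen). At the saddle point the calculation finds a bond order of 0.25 for N6-C9 at the transition state and a bond order of 0.51 for C9-Br5. N6-C9 has made 26% of its change in bond order, and C9-Br5 has made 45% of its change in bond order. The two forming and breaking bonds have made 35% of their change in bond order on average, with a synchronicity of 0.72 at the transition state. On the side of charge, partner A has given up 0.26 e of charge at the transition state, and partner B has taken up 0.26 e of charge at the transition state. As for the position of the saddle point on the path, the blind forecast that the transition state would be central does not hold: the saddle point is early.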